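The forecaster could see the structures, the bonds that change, the level and the medium. It could see no number of the calculation. I start from the same place and read the step as drawn: `CCC[CH2:2][C:3](=O)[N-:8][Br:4]>>CCC[CH2:2][N:8]=[C:3]=O.[Br-:4]`. The step drawn here, read from left to right, is a Hofmann rearrangement of an N-haloamide anion to an isocyanate and a halide ion.

I read the left side and commit to it. C3 is the carbonyl carbon. It carries the chain through C2 and is bonded to N8. N8 holds the formal negative charge and carries Br4. On the right side the chain stands on N8, and the bromide ion stands alone. So C2-N8 forms, C2-C3 breaks and N8-Br4 breaks. C3-N8 rises to a double bond. That settles the bonds, and I move on to the reasoning made from them.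

The forecaster judged that a primary unbranched chain would have no pi system and no extra substitution to help the bridging carbon. The forecaster argued that this lack would push the barrier up. It expected the surrounding medium to stabilise the departing bromide and keep the barrier in check. It guessed one figure for the electronic barrier from these two pulls.

For the saddle point the forecaster pictured C2 bridging C3 and N8. C2-C3 should be clearly stretched and still unbroken. N8-Br4 should be stretched too, with bromide on its way out. Each of these two bonds would get its own guessed length. Every bond would be part way along and none complete. The forecaster concluded that the transition state should be central.

Now I turn to the calculation, and I take the energy to begin with. Barriers are counted from the reactant at its lowest located minimum; unless something else is named they are given in electronic energy, in a conductor-like polarizable continuum model of water, at ωB97M-V/def2-TZVP//B3LYP-D3(BJ)/ma-def2-SVP (with p functions on hydrogen); the geometries were optimised in that medium too. The whole step comes to a -37.8 kcal/mol reaction energy in electronic energy between the separate, relaxed molecules of the two sides at ωB97M-V/def2-TZVP//B3LYP-D3(BJ)/ma-def2-SVP (with p functions on hydrogen) in a conductor-like polarizable continuum model of water. For the climb the calculation gives a barrier of 18.7 kcal/mol in electronic energy above the reactant at its lowest located minimum at ωB97M-V/def2-TZVP//B3LYP-D3(BJ)/ma-def2-SVP (with p functions on hydrogen) in a conductor-like polarizable continuum model of water. The blind forecast of 23.0 kcal/mol for the barrier in electronic energy above the reactant at its lowest located minimum at ωB97M-V/def2-TZVP//B3LYP-D3(BJ)/ma-def2-SVP (with p functions on hydrogen) in a conductor-like polarizable continuum model of water came out 4.3 kcal/mol too high.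

Next I go to the geometry, one bond at a time. The bond to the carbonyl carbon is my starting point. I pair a C2-C3 distance of 1.54 Å at the reactant end of the path with a C2-C3 distance of 1.73 Å at the transition state. The forecast of 1.95 Å for C2-C3 came out 0.22 Å too long.

Now the bromine end of the molecule. The computed path opens with an N8-Br4 distance of 1.97 Å at the reactant end of the path and reaches an N8-Br4 distance of 2.62 Å at the transition state. As for the departing atom, the forecast of 2.40 Å for N8-Br4 came out 0.22 Å too short.

One distance remains, the new bond. The optimised saddle point has a C2-N8 distance of 2.07 Å, and the path ends with a C2-N8 distance of 1.44 Å at the product end of the path.

Lengths alone leave me short of an answer, so I ask how far each bond has come. The charges are IAO charges and the bond orders are of Wiberg's kind, in the IAO basis, at B3LYP-D3(BJ)/ma-def2-SVP (with p functions on hydrogen). The bond order of N8-Br4 at the transition state, 0.29, is smaller than that of C2-C3, 0.57. I also read a bond order of 0.29 for C2-N8 at the transition state and a bond order of 1.74 for C3-N8.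

I go through the progress bond by bond. C2-N8 has made 28% of its change in bond order, and C2-C3 has made 39% of its change in bond order. Then N8-Br4 has made 69% of its change in bond order. The three forming and breaking bonds have made 45% of their change in bond order on average. Comparing the bonds at the saddle point, at the transition state, N8-Br4 is further along than C2-N8, and at the transition state, N8-Br4 is further along than C2-C3. Over the whole route, along the path N8-Br4 changes before C2-N8.

The atoms deserve a look as well. For the leaving atom I put Br4 with a charge of -0.12 e at the reactant end of the path next to Br4 with a charge of -0.74 e at the transition state. For the nitrogen I put N8 with a charge of -0.58 e at the reactant end of the path next to N8 with a charge of -0.35 e at the transition state.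

One last question concerns the shape of the route. In the calculation, the path runs in one stage, with a synchronicity of 0.74 at the transition state. On the look of the saddle point, the blind forecast that the transition state would be central holds: the saddle point is central.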